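Which bonds have to be made and broken, atom by atom, in `C[Si](C)(C)[C:7](/[CH:10]=[CH:8]\[CH:2]=[CH:9]/[CH3:3])=[CH:1]\Cl>>C[Si](C)(C)/[C:7](=[CH:10]/[CH:8]=[CH:2]\[CH:9]=[CH2:3])[CH2:1]Cl`?

As drawn, from left to right, this step is a [1,7]-sigmatropic hydrogen shift.

H3-C1 forms and H3-C3 breaks. That is one bond made and one bond broken, and every other change is a change of order along the carbon chain.

The reactant is an open chain of seven carbons, running C1, C7, C10, C8, C2, C9, C3. Its three double bonds are C7-C1, C8-C10 and C9-C2, and they alternate with the single bonds C10-C7, C2-C8 and C3-C9. At one end of the chain sits C3, a methyl carbon that holds H3 and two further hydrogens. At the other end sits C1, which bears a chlorine and one hydrogen. C7, the neighbour of C1, bears the trimethylsilyl group and has no hydrogen. C10, C8, C2 and C9 each bear one hydrogen.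

H3 is carried from C3 along the length of the chain to C1. The seven carbons stay linked in the same sequence, and the chlorine and the silicon stay on their carbons.

C3-C9 rises to a double bond, C2-C8 rises to a double bond and C10-C7 rises to a double bond. C7-C1 drops to a single bond, C8-C10 drops to a single bond and C9-C2 drops to a single bond.

The product has a terminal methylene at C3 and a chloromethyl carbon at C1, which now bears the chlorine and two hydrogens, the former H3 among them. The trimethylsilyl group on C7 now stands on the double bond to C10.

On geometries from B3LYP-D3(BJ)/def2-SVP throughout: electronic energies in the gas phase, with barriers from the reactant at its lowest located minimum.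

This step's barrier is 27.1 kcal/mol at M06-2X/def2-TZVP and 28.4 kcal/mol at ωB97M-V/def2-TZVP: it moves by +1.3 kcal/mol.

The 210 steps of its class computed alike show +1.3 kcal/mol in the median for that change, eight of ten between +0.7 kcal/mol and +1.8 kcal/mol: this step lies inside that span.

The barrier at M06-2X/def2-TZVP with the class's median added came within 0.6 kcal/mol of the barrier at ωB97M-V/def2-TZVP in eight of ten or more of these steps: allow for as much on a next step of the class.

For this step the sum is 28.4 kcal/mol and the barrier at ωB97M-V/def2-TZVP 28.4 kcal/mol: 0.0 kcal/mol apart, within the allowance; without the median added the miss is 1.3 kcal/mol; this step is one of the 210 steps counted.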